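Student: For `C[CH:1]=[N+:8]=[N-:2].COc1ccc(C[C:6]#[CH:4])cc1>>COc1ccc(C[C:6]2=[CH:4][N:2]=[N:8][C@@H:1]2C)cc1`, what is "the barrier", when one saddle point can be quoted as several numbers?

Tutor: Let us begin with the bonds. Two have to form, C1-C6 and N2-C4. C1-N8 drops to a single bond, and C6-C4, a triple bond in the alkyne, drops to a double bond. In the product, C1, N8, N2, C4 and C6 make up a ring of five atoms, with the methyl group on C1 and the methylene group with its benzene ring on C6.

The step drawn here, read from left to right, is a 1,3-dipolar cycloaddition of a diazo compound to an alkyne.

How high is the climb to the saddle point of this step? How far does the number move when the kind of energy changes, and how far when the level changes? Before any number, we have to fix what is counted: unless something else is named, barriers are counted from the separated molecules and given in electronic energy, in the gas phase, at ωB97M-V/def2-TZVP//B3LYP-D3(BJ)/def2-SVP. Counted that way, the calculation places the saddle point at a 13.7 kcal/mol barrier above the separated molecules, in electronic energy at ωB97M-V/def2-TZVP//B3LYP-D3(BJ)/def2-SVP in the gas phase.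

Now let us walk from the bare electronic energy through the other kinds of energy, one at a time. With zero-point energy included, the climb comes out as a 15.0 kcal/mol barrier above the separated molecules, in electronic energy with zero-point energy at ωB97M-V/def2-TZVP//B3LYP-D3(BJ)/def2-SVP in the gas phase. Enthalpy gives a 14.3 kcal/mol barrier above the separated molecules, in enthalpy at ωB97M-V/def2-TZVP//B3LYP-D3(BJ)/def2-SVP in the gas phase. The harmonic free energy gives a 28.3 kcal/mol barrier above the separated molecules, in free energy (harmonic, 1 atm) at ωB97M-V/def2-TZVP//B3LYP-D3(BJ)/def2-SVP in the gas phase. Treating the low modes after Grimme brings a 28.7 kcal/mol barrier above the separated molecules, in free energy (low modes after Grimme, 1 atm) at ωB97M-V/def2-TZVP//B3LYP-D3(BJ)/def2-SVP in the gas phase. The same comparison exists at the level of the geometry, and there at B3LYP-D3(BJ)/def2-SVP in the gas phase, free energy (harmonic, 1 atm) in place of electronic energy raises the barrier, counted from the separated molecules, by 14.6 kcal/mol. For enthalpy, at B3LYP-D3(BJ)/def2-SVP in the gas phase, enthalpy in place of electronic energy moves the barrier, counted from the separated molecules, by 0.6 kcal/mol: the two values count as about the same.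

The standard state of a free energy for dissolved molecules is the fixed reference concentration at which each species is counted, where a gas is counted at a fixed pressure. On that reference, the harmonic treatment brings a 26.4 kcal/mol barrier above the separated molecules, in free energy (harmonic, 1 M) at ωB97M-V/def2-TZVP//B3LYP-D3(BJ)/def2-SVP in the gas phase. The low-mode treatment brings a 26.8 kcal/mol barrier above the separated molecules, in free energy (low modes after Grimme, 1 M) at ωB97M-V/def2-TZVP//B3LYP-D3(BJ)/def2-SVP in the gas phase.

Now keep the geometries and change the level. Level after level on the same structures (the saddle point and the minima on both sides, from B3LYP-D3(BJ)/def2-SVP), the barrier in electronic energy above the separated molecules in the gas phase reads 10.3 kcal/mol at B3LYP-D3(BJ)/def2-SVP, 16.9 kcal/mol at B3LYP/6-31G(d), 8.6 kcal/mol at B3LYP-D3(BJ)/6-31G(d), 11.5 kcal/mol at PBE0-D3(BJ)/def2-TZVP and 13.7 kcal/mol at ωB97M-V/def2-TZVP. Take the shifts in turn: with B3LYP-D3(BJ)/def2-SVP as the reference, B3LYP/6-31G(d)//B3LYP-D3(BJ)/def2-SVP gives a barrier, counted from the separated molecules, that is 6.6 kcal/mol higher, in electronic energy in the gas phase. Then, with B3LYP-D3(BJ)/def2-SVP as the reference, B3LYP-D3(BJ)/6-31G(d)//B3LYP-D3(BJ)/def2-SVP gives a barrier, counted from the separated molecules, that is 1.7 kcal/mol lower, in electronic energy in the gas phase. And, with B3LYP-D3(BJ)/def2-SVP as the reference, PBE0-D3(BJ)/def2-TZVP//B3LYP-D3(BJ)/def2-SVP gives a barrier, counted from the separated molecules, that is 1.2 kcal/mol higher, in electronic energy in the gas phase.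

That leaves where the step leads, the ring compound `COc1ccc(CC2=CN=N[C@@H]2C)cc1`. The calculation finds a -51.0 kcal/mol reaction energy between the minima at the two ends of the path, in electronic energy at B3LYP-D3(BJ)/def2-SVP in the gas phase. The computed path has a -54.6 kcal/mol reaction energy between the minima at the two ends of the path, in electronic energy at ωB97M-V/def2-TZVP//B3LYP-D3(BJ)/def2-SVP in the gas phase.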